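Let us take the bonds from this drawing: `c1cccc(c1)C(=O)O[C@@H](c1ccccc1)[C:2](C(=O)OC)=[CH2:7].C[CH:6]C>>c1cc(C(O[C@@H](c2ccccc2)[C:2](C(=O)OC)[CH2:7][CH:6](C)C)=O)ccc1`. One new bond forms, C7-C6, and nothing breaks as drawn. C7-C2 falls to a single bond. The step is an attack of a carbon radical at the methylene end of an alkene that bears a carbonyl group.

Now the neighbours of the reacting atoms. C7 is a methylene carbon, carrying two hydrogens and bound to C2. C2 carries the methyl ester group and a neighbouring carbon that holds a phenyl ring and a benzoyloxy group. C6 is the radical carbon of the isopropyl radical, with two methyl groups and one hydrogen on it. In the product as drawn, C7 is a methylene carbon between C2 and C6, and the unpaired electron stands on C2, which is bonded to three carbons.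

Here are the open questions. How close do C7 and C6 come at the saddle point? How much has C7-C2 stretched there, compared with the substrate? How high does the barrier lie, and where does the energy of the product lie?

Take the lengths. The drawn double bond comes with C7-C2 of length 1.33 Å at the reactant end. Beside that stands C7-C6 measuring 2.35 Å in the transition structure, with C7-C2 at 1.35 Å at the transition state. Next to these we set C7-C6 measuring 1.55 Å at the path's end, with C7-C2 measuring 1.49 Å in the path's last minimum.

Now the energies. The origin of both energies and geometries is a neural network potential, OrbMol v2. For these numbers, gas-phase electronic energy is meant, counted from the complex of the two partners. The step has to clear a 3.7 kcal/mol barrier. What does the product side give? The calculation shows a reaction energy that comes to -26.6 kcal/mol from one end of the path to the other. Just one starting arrangement and conformer of the partners was followed. The potential approximates ωB97M-V in def2-TZVPD.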